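The diene `[CH2:8]=[CH:1]/[CH:5]=[CH:3]/SC` carries a methylthio group on its end carbon C3, and its other end, C8, is a methylene end. The aldehyde `[O:9]=[CH:6]C(F)F` has a difluoromethyl group on its carbonyl carbon C6, which is double-bonded to the oxygen O9. In the second reaction the same diene meets the aldehyde `CC(=O)OC[CH:6]=[O:9]`, where an acetoxymethyl group stands on C6. Nothing else differs between the two members.

Drawn with labels, the difluoromethyl member runs `CS/[CH:3]=[CH:5]/[CH:1]=[CH2:8].FC(F)[CH:6]=[O:9]>>CS[C@@H:3]1[CH:5]=[CH:1][CH2:8][C@H:6](C(F)F)[O:9]1`. Two bonds form, C8-C6 and C3-O9, and a six-membered ring closes. C6-O9, C1-C8 and C3-C5 drop to single bonds, and C1-C5 rises to a double bond. The varied group sits on C6, an atom that gains a bond.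

What should this one change do to the barrier? The forecaster reasoned that the acetoxymethyl group would pull on the carbonyl through one saturated carbon and an ester oxygen. It expected a stronger pull from the two fluorines on the carbon next to C6. That pull should make C6 more electrophilic toward C8 and should help carry the charge on O9. The forecaster concluded that the difluoromethyl member would have the lower barrier. It expected the electronic effect to decide the gap between the two.

Here the level is ωB97M-V/def2-TZVP//B3LYP-D3(BJ)/def2-SVP in the gas phase, energies are told in electronic energy and a barrier is measured from the separated molecules, save where something else is named. The blind forecast that the difluoromethyl member would have the lower barrier holds: the barrier in electronic energy above the separated molecules at ωB97M-V/def2-TZVP//B3LYP-D3(BJ)/def2-SVP in the gas phase for the acetoxymethyl member, 19.1 kcal/mol, is higher than that for the difluoromethyl member, 13.2 kcal/mol. On the size of the gap, the blind forecast of 2.5 kcal/mol for the gap by which the difluoromethyl member would lie below the other, both barriers taken in electronic energy above the separated molecules at ωB97M-V/def2-TZVP//B3LYP-D3(BJ)/def2-SVP in the gas phase, came out 3.4 kcal/mol too small.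

Between the two aldehydes, the barrier in electronic energy above the separated molecules at ωB97M-V/def2-TZVP//B3LYP-D3(BJ)/def2-SVP in the gas phase of the difluoromethyl member lies 5.9 kcal/mol below that of the acetoxymethyl member.

What do the two transition states hold? Bond orders are Wiberg bond orders in the IAO basis and charges are IAO charges, at B3LYP-D3(BJ)/def2-SVP. The varied group stands on C6, and the bond to ask about is C8-C6, set beside C3-O9. At the transition state of the difluoromethyl member, C8-C6 is further along than C3-O9, and at the transition state of the acetoxymethyl member, C8-C6 is further along than C3-O9. For the place on the path, the transition state is early in both members.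

What charge does the atom with the varied group carry? The calculation has 0.14 e on C6 at the transition state of the difluoromethyl member and 0.16 e on C6 at the transition state of the acetoxymethyl member. The two members are about the same in the mean share of their change in bond order that the two forming bonds have made, the charge on C8, the charge on C3, the charge on O9 and the synchronicity, all at the transition state.

Where does the step end? Both members close the ring of the product, drawn for the difluoromethyl member as `CS[C@@H:3]1[CH:5]=[CH:1][CH2:8][C@H:6](C(F)F)[O:9]1`. There the methylthio group stands on C3 and the varied group on C6, the two carbons joined through O9, and C5 and C1 share the ring's double bond. The reaction energy in electronic energy between the separate, relaxed molecules of the two sides at ωB97M-V/def2-TZVP//B3LYP-D3(BJ)/def2-SVP in the gas phase for the acetoxymethyl member, -27.7 kcal/mol, is higher than that for the difluoromethyl member, -34.3 kcal/mol.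

Last comes the pair of barriers from the method of the geometries, where the barrier in electronic energy above the separated molecules at B3LYP-D3(BJ)/def2-SVP in the gas phase for the difluoromethyl member, 7.0 kcal/mol, is lower than that for the acetoxymethyl member, 11.3 kcal/mol.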